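`C[CH2:9][S:3][S@@:1](c1cccnc1)=[O:6]`

H9-O6 has to form, and H9-C9 and S3-S1 have to break, in `C[CH2:9][S:3][S@@:1](c1cccnc1)=[O:6]>>C[CH:9]=[S:3].c1cncc([S:1][OH:6])c1`. I read the left side atom by atom. C9 carries a methyl group and H9, and it is bonded to S3. S3 is bonded to S1. S1 carries O6 and the pyridine ring. H9 moves from C9 to O6. On the right, C9-S3 rises to a double bond and S1-O6 drops to a single bond. S1 keeps O6, now with the former H9 on it. The pyridine ring stays as drawn, a six-membered ring.

The step drawn here, read from left to right, is a syn elimination of a thiosulfinate over five centres, giving a thiocarbonyl compound and a sulfenic acid.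

The structures take me this far. Now I need energies. How high is the saddle point? What reaction energy separates the two sides? How far does each number differ from level to level?

I work with one set of structures: the saddle point and the minima on both sides, optimised at B3LYP-D3(BJ)/def2-SVP in the gas phase. Every other level is a single point on those structures. Unless something else is named, an energy here is an electronic energy at B3LYP-D3(BJ)/def2-SVP in the gas phase and a barrier is counted from the reactant at its lowest located minimum.

I begin with the geometry's own level. The step faces a 17.3 kcal/mol barrier above the reactant at its lowest located minimum, in electronic energy at B3LYP-D3(BJ)/def2-SVP in the gas phase. It carries a reaction energy of 13.8 kcal/mol between the separate, relaxed molecules of the two sides, in electronic energy at B3LYP-D3(BJ)/def2-SVP in the gas phase.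

Now I take the dispersion term away, which leaves B3LYP/def2-SVP. Here the step faces a 17.1 kcal/mol barrier above the reactant at its lowest located minimum, in electronic energy at B3LYP/def2-SVP//B3LYP-D3(BJ)/def2-SVP in the gas phase. At B3LYP-D3(BJ)/def2-SVP, in electronic energy, the D3(BJ) dispersion term moves the barrier, counted from the reactant at its lowest located minimum, by 0.2 kcal/mol: the two values count as about the same. The two sides come out with a reaction energy of 7.1 kcal/mol between the separate, relaxed molecules of the two sides, in electronic energy at B3LYP/def2-SVP//B3LYP-D3(BJ)/def2-SVP in the gas phase.

I move on to B3LYP/6-31G(d). What does this single point give? The saddle point comes out with a 21.0 kcal/mol barrier above the reactant at its lowest located minimum, in electronic energy at B3LYP/6-31G(d)//B3LYP-D3(BJ)/def2-SVP in the gas phase. The two sides stand at a reaction energy of 9.8 kcal/mol between the separate, relaxed molecules of the two sides, in electronic energy at B3LYP/6-31G(d)//B3LYP-D3(BJ)/def2-SVP in the gas phase. Going from B3LYP-D3(BJ)/def2-SVP to B3LYP/6-31G(d)//B3LYP-D3(BJ)/def2-SVP, in electronic energy in the gas phase, raises the barrier, counted from the reactant at its lowest located minimum, by 3.7 kcal/mol.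

Next I switch to M06-2X/6-31G(d). The step faces a 22.2 kcal/mol barrier above the reactant at its lowest located minimum, in electronic energy at M06-2X/6-31G(d)//B3LYP-D3(BJ)/def2-SVP in the gas phase. Its two sides stand at a reaction energy of 11.3 kcal/mol between the separate, relaxed molecules of the two sides, in electronic energy at M06-2X/6-31G(d)//B3LYP-D3(BJ)/def2-SVP in the gas phase. Going from B3LYP-D3(BJ)/def2-SVP to M06-2X/6-31G(d)//B3LYP-D3(BJ)/def2-SVP, in electronic energy in the gas phase, raises the barrier, counted from the reactant at its lowest located minimum, by 4.9 kcal/mol.

I keep that name and take the basis set of M06-2X/6-311+G(d,p). The saddle point now comes out with a 21.9 kcal/mol barrier above the reactant at its lowest located minimum, in electronic energy at M06-2X/6-311+G(d,p)//B3LYP-D3(BJ)/def2-SVP in the gas phase. For the two sides I read a reaction energy of 8.6 kcal/mol between the separate, relaxed molecules of the two sides, in electronic energy at M06-2X/6-311+G(d,p)//B3LYP-D3(BJ)/def2-SVP in the gas phase. Going from B3LYP-D3(BJ)/def2-SVP to M06-2X/6-311+G(d,p)//B3LYP-D3(BJ)/def2-SVP, in electronic energy in the gas phase, raises the barrier, counted from the reactant at its lowest located minimum, by 4.6 kcal/mol.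

One level remains, ωB97X-D/6-311+G(d,p). What does it make of this saddle point? The step faces a 23.8 kcal/mol barrier above the reactant at its lowest located minimum, in electronic energy at ωB97X-D/6-311+G(d,p)//B3LYP-D3(BJ)/def2-SVP in the gas phase. The two sides stand at a reaction energy of 10.0 kcal/mol between the separate, relaxed molecules of the two sides, in electronic energy at ωB97X-D/6-311+G(d,p)//B3LYP-D3(BJ)/def2-SVP in the gas phase. Going from B3LYP-D3(BJ)/def2-SVP to ωB97X-D/6-311+G(d,p)//B3LYP-D3(BJ)/def2-SVP, in electronic energy in the gas phase, raises the barrier, counted from the reactant at its lowest located minimum, by 6.5 kcal/mol. Outside that comparison, ωB97M-V/def2-TZVP, which benchmarks usually find more accurate, gives this step a barrier of 30.1 kcal/mol and a reaction energy of +20.0 kcal/mol on the same geometries.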